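Here is the step I have in front of me: `[N-:8]=[N+:2]=[O:9].c1coc([C:7]#[CH:1])n1>>c1coc(-[c:7]2[o:9][n:2][n:8][cH:1]2)n1`. The forecaster thought at once that the left-hand molecule would be a very poor dipole. As drawn, from left to right, this step is a 1,3-dipolar cycloaddition of nitrous oxide to an alkyne. To keep the names straight, partner A is `[N-:8]=[N+:2]=[O:9]`, which bears N2, N8 and O9, and partner B is `[CH:1]#[C:7]c1ncco1`, which bears C1 and C7.

I read the drawing next and commit to it. Partner A is a chain of three atoms, with N2 in the middle and N8 and O9 at the ends. Partner B ends in a triple bond between C7 and C1. C1 carries the hydrogen. C7 carries the heteroaryl ring, and that ring stays as drawn. Two bonds must form, O9-C7 and N8-C1. The two ends of the chain close onto the two alkyne carbons, so the product holds a new ring of five atoms: O9, N2, N8, C1 and C7. I fix that picture and go back to the forecaster.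

It reasoned that the frontier orbitals of nitrous oxide would lie low and that its dipole character would be weak. It thought the dipole would be hard to distort. It expected the lost translational and rotational freedom to add a cost in free energy. The forecaster judged that the product would be only modestly stabilised relative to the strong triple bond. From all that it guessed a figure for the barrier. The forecaster reasoned that N8 would be the nucleophilic end of the dipole and O9 the electrophilic end, which is probably mistaken, as the usual picture of nitrous oxide is the reverse. It argued that the oxygen end would be reluctant to bind, and that the bond from N8 to C1 would be the stronger interaction. It guessed a length for each forming bond on that reasoning. It concluded that the transition state would be central.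

Three questions stand open for me: how far apart the reacting atoms are, how far the bonds have come, and how high the climb is. I take them one at a time, in that order.

I start at the terminal carbon. The optimised structure has N8-C1 measuring 1.97 Å at the transition state. The forecast of 2.15 Å for N8-C1 is 0.18 Å longer than the calculated value. For scale, the closed ring has N8-C1 measuring 1.37 Å at the product end of the path.

Now the oxygen end. In the calculation I see O9-C7 measuring 2.21 Å at the transition state. The forecast of 2.35 Å for O9-C7 is 0.14 Å longer than the calculated value and counts as a hit. The closed ring, for scale again, has O9-C7 measuring 1.33 Å at the product end of the path.

Distances are settled, so I move on to the second question and need a measure of bonding. By bond order is meant the Wiberg bond order in the IAO basis, by charge the IAO charge, at B3LYP-D3(BJ)/def2-SVP. The new bonds stand at an N8-C1 bond order of 0.42 at the transition state and an O9-C7 bond order of 0.25. The bonds already present in the partners stand at an O9-N2 bond order of 1.45, an N2-N8 bond order of 2.10 and a C7-C1 bond order of 2.41. I turn these into progress. N8-C1 has made 33% of its change in bond order. O9-C7 has made 21% of its change in bond order. On average the two forming bonds stand at 27% of their change in bond order. The blind forecast that the transition state would be central does not hold: the saddle point is early.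

I still want the course of the path. Along the path the bonds change in one stage. The saddle point has a synchronicity of 0.78 at the transition state. Which way does charge go between the partners? Partner B has given up 0.07 e of charge at the transition state, and partner A has taken up 0.07 e of charge at the transition state. The orbitals give the frame for that. The gap from the HOMO of partner A to the LUMO of partner B at B3LYP-D3(BJ)/def2-SVP, 8.0 eV, is larger than the gap from the HOMO of partner B to the LUMO of partner A at B3LYP-D3(BJ)/def2-SVP, 6.3 eV.

That leaves the third question, the climb, and I pin down the convention before I touch it. Unless something else is named, barriers are counted from the separated molecules and given in free energy (harmonic, 1 M), in the gas phase, at ωB97M-V/def2-TZVP//B3LYP-D3(BJ)/def2-SVP. Between the two ends of the step lies a reaction energy of -33.5 kcal/mol at ωB97M-V/def2-TZVP//B3LYP-D3(BJ)/def2-SVP in the gas phase, in free energy (harmonic, 1 M), between the separate, relaxed molecules of the two sides. Next I ask what each partner pays to reach its shape at the saddle point. The electronic distortion energy of partner B at B3LYP-D3(BJ)/def2-SVP in the gas phase, 9.1 kcal/mol, is smaller than that of partner A, 28.9 kcal/mol. The 28.9 kcal/mol of electronic energy to distort partner A, the 9.1 kcal/mol of electronic energy to distort partner B and the electronic interaction energy of -14.4 kcal/mol between them add up to the barrier of 23.6 kcal/mol in electronic energy above the separated molecules at B3LYP-D3(BJ)/def2-SVP in the gas phase. The figure I have been heading for is in free energy, and the calculation arrives at a 37.7 kcal/mol barrier at ωB97M-V/def2-TZVP//B3LYP-D3(BJ)/def2-SVP in the gas phase, in free energy (harmonic, 1 M), above the separated molecules. The blind forecast of 36.0 kcal/mol for the barrier in free energy (harmonic, 1 M) above the separated molecules at ωB97M-V/def2-TZVP//B3LYP-D3(BJ)/def2-SVP in the gas phase lies 1.7 kcal/mol under the calculated value and counts as a hit.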